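`[H]/[N:3]=[N:4]/[C:1](C)(C)[C:8](=O)OC`

N3-C8 has to be made and C8-C1 has to be broken in the step `[H]/[N:3]=[N:4]/[C:1](C)(C)[C:8](=O)OC>>CO[C:8](=O)[NH:3][N:4]=[C:1](C)C`. A carbon-nitrogen bond forms, a carbon-carbon bond breaks, a carbon-nitrogen single bond becomes a double bond and a nitrogen-nitrogen double bond becomes a single bond: this pattern the step shares with the other members of its class, steps that start from one molecule, all from a public data set, all recomputed at one level. Of a structure only the changing bonds, and which of them have an atom in common, decide on membership; 10 non-hydrogen atoms is the largest member's size. The reactant is a diazene: N3 and N4 are joined by a double bond, N3 carries one hydrogen atom, and N4 carries C1 as its only substituent. C1 is a saturated carbon whose four neighbours are N4, two methyl groups and C8. C8 is the carbonyl carbon of a methyl ester, and its remaining partners are the carbonyl oxygen and the methoxy oxygen. C8 is also the atom common to the two bonds named at the start. Along the chain of atoms between them, C1-N4 rises to a double bond and N3-N4 drops to a single bond. At the saddle point C1, N4, N3 and C8 form a ring of four atoms. The product is a hydrazone with a new carbamate unit at N3, which now bears its hydrogen atom, N4 and C8, while C1, with its two methyl groups, is doubly bonded to N4. In this class one molecule passes through the saddle point; level, geometries and harmonic frequencies: B3LYP-D3(BJ)/def2-SVP, gas phase; both barriers count from the minimum at the reactant end of the path. The zero-point energy is the vibrational energy left at absolute zero; the saddle point's share less the starting point's is added to the electronic barrier. With zero-point energy the barrier of this step reads 55.5 kcal/mol, in electronic energy 57.6 kcal/mol: they differ by the correction, -2.1 kcal/mol. Among 31 steps of this class the correction runs from -2.9 kcal/mol to -1.4 kcal/mol in four cases of five, with -2.1 kcal/mol as its median; the step told here lies inside that range. On a further step of the class take 2.1 kcal/mol off the electronic barrier and keep a margin of 0.8 kcal/mol: that held in at least four of five counted steps. On this step the rule predicts 55.5 kcal/mol, the calculation finds 55.5 kcal/mol, 0.0 kcal/mol away, inside the margin.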